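Notes to self, reading the drawing. In the substrate `COc1ccccc1CNC(=O)c1ccc2c(ccn[c:7]2[Cl:4])n1`, C7 carries Cl4 and has a ring nitrogen on one side and a ring-fusion carbon on the other. The core is two fused six-membered rings, each with one ring nitrogen. The amide with its methoxybenzyl group hangs on the other ring, and its atoms stay out of the bond changes. The pyrrolidine `C1CC[NH:9]C1` is a saturated five-membered ring. Its N9 carries one hydrogen and sits between two methylene groups.

On the right side stand `COc1ccccc1CNC(=O)c1ccc2c(ccn[c:7]2[NH+:9]2CCCC2)n1` and `[Cl-:4]`. In the product N9 is bonded to C7, keeps its hydrogen and has a formal positive charge, and Cl4 stands alone with a formal negative charge. So C7-N9 forms and C7-Cl4 breaks. In kind, the step is an attack by a neutral amine at a chlorine-bearing heteroaryl carbon.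

How high is the saddle point of this step? And when I write down "the barrier", which kind of energy do I mean, and counted from what?

Conventions for these notes: counting starts at the isolated molecules, in gas-phase electronic energy, unless noted. The source of the energies and coordinates is a neural network potential, OrbMol v2.

Kinds of energy, then. For the bare electronic energy the saddle point has a barrier of 13.3 kcal/mol, in electronic energy, above the isolated molecules. Next stop is the free energy. Treating low modes after Grimme gives each vibration an entropy between that of a harmonic oscillator and that of a free rotor, closer to the rotor the softer the vibration, while zero-point energy and enthalpy stay harmonic. For the same saddle point the calculation gives a barrier of 28.2 kcal/mol, in free energy (low modes treated after Grimme, 1 atm and 298 K), above the isolated molecules. Put as a shift, in free energy, the barrier counted from the isolated molecules stands 14.9 kcal/mol above its value in electronic energy. The path was followed from a single starting conformer.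

Now the other question: where does the count begin for two partners? Back in electronic energy, the other count comes out as a barrier of 19.3 kcal/mol, in electronic energy, above the complex of the two partners. Side by side, from the partners' complex the electronic barrier is 6.0 kcal/mol higher than from the isolated molecules. The free-energy version of that count is a barrier of 21.4 kcal/mol, in free energy, above the two partners' complex.

Last, where the step leads. This step has a -14.1 kcal/mol reaction energy, in electronic energy, from the first minimum to the last, with the products still together as an ion pair (counted from the reactants' complex, not from the separated molecules). The potential stands in for ωB97M-V in def2-TZVPD. The energy of the saddle point was lowered by three tenths of a kcal/mol, to match DFT on steps of this kind.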